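What changes in the step `O=[S@:1]1[CH2:9][C:8](c2ccc(F)cc2)=[CH:2][CH2:7][O:5]1>>O=[S:1]=[O:5].Fc1ccc([C:8](=[CH2:9])[CH:2]=[CH2:7])cc1`, how high is its barrier in two kinds of calculation, and what allowance does that leave for a next step of the same class?

The reactant `O=[S@:1]1[CH2:9][C:8](c2ccc(F)cc2)=[CH:2][CH2:7][O:5]1` is a ring of six atoms, running S1, C9, C8, C2, C7, O5 and closed by the bond from O5 back to S1. S1 is a stereocentre: besides its two ring neighbours, C9 and O5, it carries an unlabelled oxygen outside the ring by a double bond. C9, next to S1, is a methylene group, and C7, next to O5, is another; each bears only hydrogens beyond its ring bonds. C8 carries a para-fluorophenyl group and is joined by the one carbon-carbon double bond of the ring to C2, which bears a single hydrogen.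

As drawn, from left to right, this step is a retro-hetero-Diels-Alder loss of sulfur dioxide from a sultine to a diene.

Two bonds break, C9-S1 and C7-O5, and these are the two bonds that tie the sulfur-oxygen unit to the carbon chain. C9-C8 rises to a double bond, C2-C7 rises to a double bond, and C8-C2 drops to a single bond, while O5-S1 rises to a double bond. The ring is gone in the products: S1 and O5 leave as `O=[S:1]=[O:5]`, with S1 now bearing two oxygens and no carbon, and the four carbons remain as the open chain `[CH2:7]=[CH:2][C:8](=[CH2:9])c1ccc(F)cc1`, with methylene ends at C9 and C7 and the para-fluorophenyl group on C8. The transition state is exo, and at it the reacting atoms form a ring of six atoms.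

The geometries come from B3LYP-D3(BJ)/def2-SVP; the barriers, electronic energies in the gas phase, count from the reactant at its lowest located minimum. This step's barrier reads 20.8 kcal/mol at B3LYP-D3(BJ)/def2-SVP and 25.2 kcal/mol at ωB97M-V/def2-TZVP, a move by +4.4 kcal/mol. Of its class 96 steps are computed alike: for them that move has a median of +5.0 kcal/mol, and eight of ten lie between +3.5 kcal/mol and +7.9 kcal/mol: this step lies inside that span. Add the class's median to a barrier at B3LYP-D3(BJ)/def2-SVP: in eight of ten or more of these steps the sum lay within 2.9 kcal/mol of the barrier at ωB97M-V/def2-TZVP; on a next step of the class allow for as much. For this step the sum is 25.8 kcal/mol and the barrier at ωB97M-V/def2-TZVP 25.2 kcal/mol: 0.6 kcal/mol apart, within the allowance; with nothing added the two barriers lie 4.4 kcal/mol apart; this step is one of the 96 steps counted.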